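`CO/[CH:2]=[CH:5]/[CH:3]=[CH2:8].C[C:6](c1ccco1)=[S:7]`

Six atoms make up the ring in which the bonds change, C2, C5, C3, C8, S7 and C6, in the step `CO/[CH:2]=[CH:5]/[CH:3]=[CH2:8].C[C:6](c1ccco1)=[S:7]>>CO[C@@H:2]1[CH:5]=[CH:3][CH2:8][S:7][C@:6]1(C)c1ccco1`. As drawn, from left to right, this step is a hetero-Diels-Alder reaction of a diene with a thiocarbonyl compound. C2, C5, C3 and C8 come from the diene, and C6 and S7 come from the thiocarbonyl partner. C2 carries the methoxy group, and C6 carries the methyl group and the furan ring. Reading the drawing, C2-C6 forms and C8-S7 forms, closing the ring. C2-C5 drops to a single bond and C3-C8 drops to a single bond, while C5-C3 rises to a double bond. C6-S7 drops to a single bond. The product has a six-membered ring with one sulfur atom in it, and the transition state is endo.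

How high is the barrier of this step? In which kind of energy is it given, and from which starting point is it counted? An answer needs a convention. Unless something else is named, an energy here is an electronic energy at ωB97M-V/def2-TZVP on geometries from B3LYP-D3(BJ)/def2-SVP in the gas phase and a barrier is counted from the separated molecules. Here the step has a barrier of 11.8 kcal/mol at ωB97M-V/def2-TZVP//B3LYP-D3(BJ)/def2-SVP in the gas phase, in electronic energy, above the separated molecules.

The same saddle point stands behind each number that comes next, and the bare electronic energy is only the start of a ladder of kinds of energy. Zero-point energy is the next rung, with a barrier of 13.3 kcal/mol at ωB97M-V/def2-TZVP//B3LYP-D3(BJ)/def2-SVP in the gas phase, in electronic energy with zero-point energy, above the separated molecules. The enthalpy of activation is the difference in enthalpy between the transition state and the starting point of the count. For this step the calculation places a barrier of 12.6 kcal/mol at ωB97M-V/def2-TZVP//B3LYP-D3(BJ)/def2-SVP in the gas phase, in enthalpy, above the separated molecules. Free energy brings a barrier of 27.3 kcal/mol at ωB97M-V/def2-TZVP//B3LYP-D3(BJ)/def2-SVP in the gas phase, in free energy (harmonic, 1 atm), above the separated molecules. The treatment of low modes gives a barrier of 27.9 kcal/mol at ωB97M-V/def2-TZVP//B3LYP-D3(BJ)/def2-SVP in the gas phase, in free energy (low modes after Grimme, 1 atm), above the separated molecules. The standard state comes next, with a barrier of 25.4 kcal/mol at ωB97M-V/def2-TZVP//B3LYP-D3(BJ)/def2-SVP in the gas phase, in free energy (harmonic, 1 M), above the separated molecules. Its partner for the treated low modes is a barrier of 26.0 kcal/mol at ωB97M-V/def2-TZVP//B3LYP-D3(BJ)/def2-SVP in the gas phase, in free energy (low modes after Grimme, 1 M), above the separated molecules.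

Now the zero of the count moves. Counted so, the step has a barrier of 14.9 kcal/mol at ωB97M-V/def2-TZVP//B3LYP-D3(BJ)/def2-SVP in the gas phase, in electronic energy, above the complex of the two partners. The free-energy counterpart is a barrier of 18.2 kcal/mol at ωB97M-V/def2-TZVP//B3LYP-D3(BJ)/def2-SVP in the gas phase, in free energy (harmonic, 1 M), above the complex of the two partners. How far apart do the two zeros lie? Counted from the complex of the two partners the barrier in electronic energy at B3LYP-D3(BJ)/def2-SVP in the gas phase is 6.0 kcal/mol higher than counted from the separated molecules. Keep basis-set superposition in mind: with a double-zeta basis, partners that sit close use each other's basis functions, so the complex and the saddle point both come out a few kcal/mol too low relative to the separated molecules.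

Where does the step lead? The step ends with a -21.6 kcal/mol reaction energy at ωB97M-V/def2-TZVP//B3LYP-D3(BJ)/def2-SVP in the gas phase, in electronic energy, between the minima at the two ends of the path. The path shows a -12.5 kcal/mol reaction energy at B3LYP-D3(BJ)/def2-SVP in the gas phase, in electronic energy, between the minima at the two ends of the path.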